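`O=[C:6]([N:1]=[N+:4]=[N-:9])[CH2:8]COc1ccccc1`

Notes to self, before I lose the thread on this step. C6 is a carbonyl carbon with three neighbours: the carbonyl oxygen, the azide chain through N1, and the methylene carbon C8. The azide chain runs N1, N4, N9, with the formal plus charge on N4 and the formal minus charge on N9. C8 carries two hydrogens and leads to a second methylene carbon, and that one holds the oxygen of the phenoxy group. The step as drawn is `O=[C:6]([N:1]=[N+:4]=[N-:9])[CH2:8]COc1ccccc1>>[N:9]#[N:4].O=[C:6]=[N:1][CH2:8]COc1ccccc1`. The step drawn here, read from left to right, is a Curtius rearrangement.

Reading the two sides against each other: C8-N1 forms, while C8-C6 and N1-N4 break, which makes two bonds lost and one new. C6-N1 rises to a double bond. N4-N9 is drawn double in the azide and triple in dinitrogen. So the chain on C8 has changed its neighbour from C6 to N1, and N4 and N9 leave as a separate molecule. C6 ends with two double bonds, one to its oxygen and one to N1. None of the bonds that change touches the phenyl ring or the phenoxy oxygen.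

The saddle point and the minima on both sides were optimised at B3LYP-D3(BJ)/def2-SVP, and every other level here is a single point on those geometries. Open questions: how high is the saddle point, how far does that number differ from level to level, and what do the two sides of the step give at each level? Convention for these notes: energies are given in electronic energy at B3LYP-D3(BJ)/def2-SVP in the gas phase, unless something else is named, and a barrier is counted from the reactant at its lowest located minimum.

Shifts come ahead of the barriers. I take the levels in the order their names suggest: one functional, then the second functional, then the second basis set. Going from B3LYP-D3(BJ)/def2-SVP to B3LYP/def2-SVP//B3LYP-D3(BJ)/def2-SVP, in electronic energy in the gas phase, moves the barrier, counted from the reactant at its lowest located minimum, by 0.1 kcal/mol, which counts as about the same. With the second functional on the same basis set, going from B3LYP-D3(BJ)/def2-SVP to ωB97X-D/def2-SVP//B3LYP-D3(BJ)/def2-SVP, in electronic energy in the gas phase, raises the barrier, counted from the reactant at its lowest located minimum, by 2.7 kcal/mol. Keeping that functional and taking the second basis set, going from B3LYP-D3(BJ)/def2-SVP to ωB97X-D/def2-TZVP//B3LYP-D3(BJ)/def2-SVP, in electronic energy in the gas phase, lowers the barrier, counted from the reactant at its lowest located minimum, by 3.1 kcal/mol.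

Now the heights themselves, in the same order. The geometry's own level puts the saddle point at a barrier of 35.6 kcal/mol in electronic energy above the reactant at its lowest located minimum at B3LYP-D3(BJ)/def2-SVP in the gas phase. The single point with the same basis set has a barrier of 35.5 kcal/mol in electronic energy above the reactant at its lowest located minimum at B3LYP/def2-SVP//B3LYP-D3(BJ)/def2-SVP in the gas phase. The second functional shows a barrier of 38.3 kcal/mol in electronic energy above the reactant at its lowest located minimum at ωB97X-D/def2-SVP//B3LYP-D3(BJ)/def2-SVP in the gas phase. With the second basis set, the saddle point stands at a barrier of 32.5 kcal/mol in electronic energy above the reactant at its lowest located minimum at ωB97X-D/def2-TZVP//B3LYP-D3(BJ)/def2-SVP in the gas phase.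

Last, the two ends of the step, where the right side is dinitrogen plus the isocyanate `O=C=NCCOc1ccccc1` as separate molecules. The calculation gives a -45.3 kcal/mol reaction energy in electronic energy between the separate, relaxed molecules of the two sides at B3LYP-D3(BJ)/def2-SVP in the gas phase. Taking the levels in the same order, next comes a -48.2 kcal/mol reaction energy in electronic energy between the separate, relaxed molecules of the two sides at B3LYP/def2-SVP//B3LYP-D3(BJ)/def2-SVP in the gas phase. The second functional has a -47.3 kcal/mol reaction energy in electronic energy between the separate, relaxed molecules of the two sides at ωB97X-D/def2-SVP//B3LYP-D3(BJ)/def2-SVP in the gas phase. The second basis set closes the series with a -51.5 kcal/mol reaction energy in electronic energy between the separate, relaxed molecules of the two sides at ωB97X-D/def2-TZVP//B3LYP-D3(BJ)/def2-SVP in the gas phase.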